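On seeing the two structures the forecaster thought of a cycloaddition of a ketene with an aldehyde carbonyl. Of the two molecules, partner A is `O=[C:8]=[CH:2]F`, which bears C2 and C8, and partner B is `[O:7]=[CH:9]C1OCCO1`, which bears O7 and C9. What can be read from the drawings is connectivity. C2 carries the fluorine, C9 carries a dioxolane ring, and O7 is the aldehyde oxygen. C8 sits between C2 and its own oxygen atom. The new bonds are C2-C9 and C8-O7, while C2-C8 drops to a single bond and C9-O7 drops to a single bond. The product is a four-membered lactone ring with the fluorine and the dioxolane ring on neighbouring carbons.

The forecaster reasoned that C8 should be the electrophilic site of the ketene. It reasoned that the fluorine on C2 would make C8 even more electrophilic. The forecaster expected a somewhat weakened nucleophile at O7 because of the dioxolane ring on C9. The forecaster pictured the ketene bending out of linearity as the ring closed. From this it expected a fairly advanced C8-O7 bond at the transition state, while the C2-C9 bond should still be long. On the energy the forecaster argued that the approach enforced by the ketene geometry would be costly. It argued that the building of charge separation would cost energy as well. The forecaster reasoned that these costs should set the height of the barrier. It judged that a four-membered product would leave the reaction only moderately exothermic. The forecaster concluded that the transition state should be central.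

The discussion now turns to the calculation, item by item. The calculation locates a saddle point with a single imaginary frequency of 341i cm-1, and along the path the bonds change in one stage. For the carbon-carbon contact the optimised structure has a C2-C9 distance of 2.35 Å at the transition state. The forecast of 2.35 Å for C2-C9 is exactly the calculated value and counts as a hit. The carbon-oxygen contact shows a C8-O7 distance of 1.88 Å. The forecast of 1.85 Å for C8-O7 is 0.03 Å shorter than the calculated value and counts as a hit. The finished ring has a C2-C9 distance of 1.53 Å at the product end of the path and a C8-O7 distance of 1.37 Å. The motion at the saddle point can be apportioned as well: C2-C9 makes up 27% of the stretching of the two forming bonds in the imaginary mode, and C8-O7 makes up 73% of the stretching of the two forming bonds in the imaginary mode.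

The next question is how far each bond has travelled, and bond orders are Wiberg bond orders in the IAO basis and charges are IAO charges, at B3LYP-D3(BJ)/def2-SVP. The saddle point has C2-C9 with a bond order of 0.25 at the transition state and C8-O7 with a bond order of 0.35. The two drawn double bonds appear as C2-C8 with a bond order of 1.38 and C9-O7 with a bond order of 1.52. C2-C9 has covered 26% of the way to its product bond order, and C8-O7 has covered 34% of the way to its product bond order. The two forming bonds have made 30% of their change in bond order on average, with a synchronicity of 0.87 at the transition state. The blind forecast that the transition state would be central does not hold: this is an early transition state.

The energies can now be taken up, and barriers are counted from the separated molecules; unless something else is named they are given in enthalpy, in the gas phase, at ωB97X-D/def2-TZVP//B3LYP-D3(BJ)/def2-SVP. The cost of reaching the saddle point can be divided between the partners and their contact: the 14.0 kcal/mol of electronic energy to distort partner A, the 5.4 kcal/mol of electronic energy to distort partner B and the electronic interaction energy of -13.6 kcal/mol between them add up to the barrier of 5.8 kcal/mol in electronic energy above the separated molecules at B3LYP-D3(BJ)/def2-SVP in the gas phase. The headline figure for the step is a barrier in enthalpy above the separated molecules at ωB97X-D/def2-TZVP//B3LYP-D3(BJ)/def2-SVP in the gas phase that comes to 12.7 kcal/mol. The blind forecast of 32.0 kcal/mol for the barrier in enthalpy above the separated molecules at ωB97X-D/def2-TZVP//B3LYP-D3(BJ)/def2-SVP in the gas phase lies 19.3 kcal/mol over the calculated value.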